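The bonds to be made and broken are read from the reaction as drawn, `C[C:2]1=[CH:3][CH:1]=[C:10](C2CC2)[CH2:6][CH2:5]1.Cl[C:11]#[CH:7]>>C[c:2]1[cH:3][cH:1][c:10](C2CC2)[cH:6][cH:5]1.Cl[CH:11]=[CH2:7]`: H6-C7 and H5-C11 are made, H6-C6 and C5-H5 are broken. The step drawn here, read from left to right, is a transfer of two hydrogens from a cyclohexadiene to an alkyne, drawn as one step. The cyclohexadiene on the left is a six-membered ring of C2, C3, C1, C10, C6 and C5. Its double bonds are C2-C3 and C1-C10, joined through C3-C1, and C6 and C5 are neighbouring methylene carbons, each carrying a named hydrogen and a second hydrogen. C2 bears a methyl group and is bonded to C5; C10 bears a cyclopropyl group and is bonded to C6. Its partner is chloroethyne, with the chlorine on C11, a hydrogen on C7 and a triple bond between these two carbons. On the right stand a benzene ring with the methyl and cyclopropyl groups on C2 and C10, and chloroethene. H5 passes from C5 to C11, which then carries chlorine and the former H5. H6 passes from C6 to C7, which then carries two hydrogens. C7-C11 is a double bond in chloroethene. C6-C5, C6-C10, C5-C2 and C3-C1, drawn single in the diene, gain double-bond character in the benzene ring, of which C2-C3 and C1-C10 also become bonds. Electronic energies in the gas phase are used throughout; by reaction energy is meant the difference between the separate, relaxed molecules of the two sides; the geometries come from B3LYP-D3(BJ)/def2-SVP and stay the same at both levels. At M06-2X/def2-TZVP this step's reaction energy is -54.4 kcal/mol; at ωB97M-V/def2-TZVP it is -55.1 kcal/mol; that is a shift of -0.7 kcal/mol. Over 46 counted steps of this class, the median shift is -0.8 kcal/mol, with eight of ten between -1.2 kcal/mol and -0.2 kcal/mol; among those counted, this step lies inside that span. Given a further step of the class, the class's rule gives that step's reaction energy at ωB97M-V/def2-TZVP as the one at M06-2X/def2-TZVP less 0.8 kcal/mol; 0.6 kcal/mol is the margin (how far that span reaches from its median); it is the shift's spread that the margin measures: how near either level comes to the true value is another matter; in this class the margin exceeds half of the median shift (0.6 kcal/mol against 0.8 kcal/mol): eight of ten counted steps shift the same way, by anything from -1.2 kcal/mol to -0.2 kcal/mol, so the rule gives the direction rather than the size. Worked on this step, -54.4 kcal/mol less 0.8 kcal/mol makes -55.2 kcal/mol, against -55.1 kcal/mol at ωB97M-V/def2-TZVP; the two values lie 0.1 kcal/mol apart, inside the margin; without the median shift the two values lie 0.7 kcal/mol apart.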